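`[H]/[N:9]=[CH:6]/[C:8]1(O)C(=C)[C:7]1(C)[OH:4]`

What sits at the reacting atoms? In the reactant a three-membered carbon ring holds C7 and C8, and its third carbon carries an exocyclic methylene group; C7 bears a methyl group and the hydroxyl group O4-H4, and C8 bears another hydroxyl group and the imine carbon C6, whose nitrogen N9 carries one hydrogen: `[H]/[N:9]=[CH:6]/[C:8]1(O)C(=C)[C:7]1(C)[OH:4]>>C=C(/[C:8](O)=[CH:6]\[NH2:9])[C:7](C)=[O:4]`.

In this step, as in every member of its class, a hydrogen-nitrogen bond forms, a carbon-carbon bond breaks, a hydrogen-oxygen bond breaks, a carbon-carbon single bond becomes a double bond, a carbon-oxygen single bond becomes a double bond and a carbon-nitrogen double bond becomes a single bond; the members are steps that start from one molecule, all from a public data set and recomputed here.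

The class takes in which changing bonds share an atom and leaves out all else in a structure; in size the members go up to 10 non-hydrogen atoms.

Which bonds change, and between which atoms? The hydrogen H4 passes from oxygen to nitrogen: O4-H4 breaks and N9-H4 forms. C8-C7 breaks, and this opens the three-membered ring. C7-O4 rises to a double bond, C8-C6 rises to a double bond, and N9-C6 drops to a single bond.

Which atoms make up the ring at the saddle point? H4, O4, C7, C8, C6 and N9 form a ring of six atoms there.

What is new in the product? The product is an open chain, in which C7 and C8 are linked through the carbon that carries the methylene group. C7 is now a ketone carbon. C8 bears the hydroxyl group at one end of the new carbon-carbon double bond, and C6, at the other end, bears the amino group, with two hydrogens on N9.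

Gas phase, electronic energies, barriers from the minimum at the reactant end of the path; the geometries come from B3LYP-D3(BJ)/def2-SVP.

From B3LYP-D3(BJ)/def2-SVP to ωB97M-V/def2-TZVP this step's barrier goes from 3.4 kcal/mol to 7.6 kcal/mol: by +4.2 kcal/mol.

Its class, 31 steps computed alike, has a median of +5.1 kcal/mol for that change, with eight of ten from +3.4 kcal/mol to +7.3 kcal/mol: this step lies inside that span.

What carries over to a next step computed alike is the barrier at B3LYP-D3(BJ)/def2-SVP plus the class's median, with an allowance of 2.2 kcal/mol, as an estimate of the barrier at ωB97M-V/def2-TZVP: of the steps counted, eight of ten or more bear that out.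

This step's own barriers, 3.4 kcal/mol at B3LYP-D3(BJ)/def2-SVP and 7.6 kcal/mol at ωB97M-V/def2-TZVP, differ by 4.2 kcal/mol; once the median is added the distance is 0.9 kcal/mol (the sum: 8.5 kcal/mol): within the allowance.

This step is one of the 31 steps counted.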